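`O=[C:9]([CH:6]=[N+:8]=[N-:7])[CH2:3]C1OCCO1>>[N:7]#[N:8].O=[C:9]=[CH:6][CH2:3]C1OCCO1`

`COC(OC)[CH2:3][C:9](=O)[CH:6]=[N+:8]=[N-:7]>>COC(OC)[CH2:3][CH:6]=[C:9]=O.[N:8]#[N:7]`

The pair shown is made of two reactions of a single class: from left to right as drawn, a Wolff rearrangement each time.

The 1,3-dioxolan-2-yl member and the dimethoxymethyl member share one reacting chain: a methylene carbon C3 bonded to a carbonyl carbon C9, which in turn carries C6, a carbon with one hydrogen and the diazo unit of N8 and N7. On the left-hand side of each reaction stands one molecule, a diazo ketone, with a formal positive charge on N8 and a formal negative charge on N7. On the right-hand side stand two molecules: dinitrogen, made of N7 and N8, and a ketene, in which C9 is doubly bonded to both its oxygen and C6. The right-hand side has the new bond C3-C6, which the left-hand side lacks. C3-C9 breaks, and C6-N8 breaks. C9-C6 rises to a double bond, and N8-N7 rises to a triple bond. The one group changed is the substituent on C3: in the 1,3-dioxolan-2-yl member, a five-membered ring of three carbons and two oxygens, bonded through the ring carbon between the oxygens; in the dimethoxymethyl member, a carbon bearing two methoxy groups. On both sides of each reaction this group stands on C3, itself an atom whose bonds change.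

What is compared throughout is the electronic reaction energy at B3LYP-D3(BJ)/def2-SVP; in the solvent model no structure is relaxed again: reactants and products stand as optimised in the gas phase; which member has the lower, that is the more negative, reaction energy is said only for differences above 1.0 kcal/mol; a reaction energy is, for both members, the difference between the separate, relaxed molecules of the two sides, left-hand side subtracted from right-hand side.

In the gas phase the 1,3-dioxolan-2-yl member shows a reaction energy of -23.7 kcal/mol, the dimethoxymethyl member one of -21.6 kcal/mol, so that the 1,3-dioxolan-2-yl member lies 2.1 kcal/mol lower.

The reaction energies in a conductor-like polarizable continuum model of acetonitrile are -20.9 kcal/mol (the 1,3-dioxolan-2-yl member) and -19.4 kcal/mol (the dimethoxymethyl member), so that the 1,3-dioxolan-2-yl member lies 1.5 kcal/mol lower.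

On paper, the dimethoxymethyl member's reaction forwards and the 1,3-dioxolan-2-yl member's backwards add up to an exchange, whose energy is the dimethoxymethyl member's reaction energy less the 1,3-dioxolan-2-yl member's.

Between the gas phase and the conductor-like model of acetonitrile the shifts in reaction energy are +2.8 kcal/mol for the 1,3-dioxolan-2-yl member, +2.2 kcal/mol for the dimethoxymethyl member; with its sign, the difference is +2.1 kcal/mol before and +1.5 kcal/mol after the change, 0.6 kcal/mol apart.

The count for this class covers 135 pairs built from 108 reactions: a pair's difference changes by a median of 0.6 kcal/mol, against 2.5 kcal/mol for a reaction energy alone, both as sizes; in eight pairs out of ten the change is 1.0 kcal/mol or less; ranking is possible in the gas phase for 63 pairs: in the conductor-like model of acetonitrile the ranking comes out the same in 50, opposite in none, too close to call in 13; this pair was itself counted.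

If the pair is a new one of this class, the difference in the gas phase serves as the estimate in the conductor-like model of acetonitrile, to within 1.0 kcal/mol eight times out of ten; the lower member stays the lower in 50 of 63 pairs that can be ranked; the 0.6 kcal/mol of a difference compares with 2.5 kcal/mol for a reaction energy on its own: at least double; the 1.0 kcal/mol reflects how the differences scatter, not how accurate the continuum model is.

In this pair the difference changes by 0.6 kcal/mol, within the rule's 1.0 kcal/mol; in the gas phase as in the conductor-like model of acetonitrile, the lower reaction energy belongs to the 1,3-dioxolan-2-yl member.

How often such an estimate holds was counted on some computed cases of the class; for further cases it may hold less often.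

The gas-phase reaction energies are better taken from ωB97M-V/def2-TZVP, which on the same geometries gives -35.3 kcal/mol for the 1,3-dioxolan-2-yl member and -33.5 kcal/mol for the dimethoxymethyl member.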